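In `C[Si](C)(C)O/[CH:5]=[CH:7]/[CH2:6][B:8]1OCCO1>>C[Si](C)(C)O[C@H:5]([CH:7]=[CH2:6])[B:8]1OCCO1` a trimethylsilyloxy group stands on C5 and a boron atom, B8, stands on C6, with C7 between those two carbons. The step drawn here, read from left to right, is a 1,3-borotropic shift of an allylboron compound.

What is the carbon chain of the reactant? It has three carbons. C5 bears the oxygen and one hydrogen, and a double bond joins it to C7, which bears one hydrogen. A single bond joins C7 to C6, a methylene carbon. As drawn, the oxygen on C5 and the carbon C6 stand on opposite sides of that double bond.

What is bound to the boron? B8 has three bonds: one to C6 and one to each of two oxygens. The boron, those two oxygens and two methylene carbons make up a five-membered ring. Neither side of the arrow carries a formal charge, and the boron has three bonds on both sides.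

Which bonds change? All of them lie among C5, C7, C6 and B8. B8-C6 breaks and B8-C5 forms. C7-C5 drops to a single bond, and C6-C7 rises to a double bond. The ring on boron and the trimethylsilyloxy group keep all their bonds as drawn.

What is new in the product, `[CH2:6]=[CH:7][C@@H:5](O[Si](C)(C)C)[B:8]1OCCO1`? C6 and C7 now make up a vinyl group, with C6 as its methylene end, and this group stands on C5. C5 now bears four different groups: the vinyl group, the boron, the trimethylsilyloxy group and a hydrogen. It is a stereocentre, drawn as one enantiomer.

Geometries from B3LYP-D3(BJ)/def2-SVP; on them electronic energies in the gas phase, barriers from the reactant at its lowest located minimum. Between M06-2X/def2-TZVP and ωB97M-V/def2-TZVP this step's barrier moves by +1.0 kcal/mol: from 43.4 kcal/mol to 44.4 kcal/mol. Its class, 47 steps computed alike, has a median of +1.5 kcal/mol for that change, with eight of ten from +1.2 kcal/mol to +1.7 kcal/mol: this step lies under the lower end of that span. In eight of ten or more of these steps the class's median, added to the barrier at M06-2X/def2-TZVP, gave the barrier at ωB97M-V/def2-TZVP to within 0.3 kcal/mol: on a next step of the class computed alike allow for that much. On this step itself 43.4 kcal/mol with the median added gives 44.9 kcal/mol, 0.5 kcal/mol from the 44.4 kcal/mol at ωB97M-V/def2-TZVP: outside that allowance.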